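Let us start at the reactant end, with `C=[N:3][N:5](C)[C:9](=O)[O:4]O` on the board and every bond still as drawn. N3 is the nitrogen of the methylene imine end, and it is bonded to N5. N5 carries a methyl group and the carbonyl carbon C9. C9 in turn holds the carbonyl oxygen and O4, and O4 continues to the terminal hydroxyl oxygen. So we have a chain N3, N5, C9, O4, and the products tell us what has to become of it: `C[N:5]=[C:9]=O` and `C=[N:3][O:4]O`.

We read the changes off the two drawings. O4-N3 forms. N5-N3 breaks. C9-O4 breaks. N5-C9 rises to a double bond, which leaves the methyl isocyanate fragment on one side while the peroxy group ends up on the imine nitrogen. The four reacting atoms close a ring of four atoms at the transition state; the peroxy oxygen is handed across from carbon to nitrogen within that ring.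

What do we want to know? Where on the path does the transition state lie? How high is it? What do the three bonds look like at that point? And does the path pass through any resting place on the way, or does it run straight through?

Two conventions go up on the board so that we all mean the same thing. On the bonding side, by bond order is meant the Wiberg bond order in the IAO basis, by charge the IAO charge. On the energy side, what follows is electronic energy at B3LYP-D3(BJ)/def2-SVP in the gas phase wherever nothing else is named, with each barrier counted from the minimum at the reactant end of the path.

As for resting places, the path runs in one stage.

Now we walk up to the top and look at the four-membered ring there, at the distance from O4 to N3 and at what remains of the two old bonds. In the calculation, at 71% of the stretch of the path in which the bonds change the electronic energy at B3LYP-D3(BJ)/def2-SVP in the gas phase is 89.1 kcal/mol above the minimum at the reactant end of the path, with O4-N3 at 1.90 Å (bond order 0.45), N5-N3 at 2.16 Å (0.31), C9-O4 at 1.66 Å (0.53). That is the saddle point itself: the transition state lies at 71% of the stretch of the path in which the bonds change. Which of the two bonds at N3 has come further there, the new one to oxygen or the old one to nitrogen? The computed bond orders say that at the transition state, O4-N3 is less advanced than N5-N3. Weighing all the changes, judged by how far the bond changes have come, the transition state is central.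

How high, then? The path's own top corresponds to a barrier in electronic energy above the minimum at the reactant end of the path at B3LYP-D3(BJ)/def2-SVP in the gas phase that comes to 89.1 kcal/mol. A single-point energy on the same geometries yields a barrier in electronic energy above the minimum at the reactant end of the path at ωB97M-V/def2-TZVP//B3LYP-D3(BJ)/def2-SVP in the gas phase that comes to 94.6 kcal/mol.

What is left is the far side of the hill. We look at the same three distances once more, where the two fragments have come apart and the peroxy oxygen sits on N3: at 100% of the stretch of the path in which the bonds change the electronic energy at B3LYP-D3(BJ)/def2-SVP in the gas phase is 49.8 kcal/mol above the minimum at the reactant end of the path, with O4-N3 at 1.46 Å (bond order 0.95), N5-N3 at 2.50 Å (0.01), C9-O4 at 2.18 Å (0.07).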